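Question: in the step `C[C:10](=[O:4])[C:2](C1OCCO1)=[C:9]=[O:6].C[C:1](C(F)(F)F)=[O:8]>>C[C:10]1=[C:2](C2OCCO2)[C:9](=[O:6])[O:8][C@:1](C)(C(F)(F)F)[O:4]1`, which bonds have to be made and broken, and what does each reacting atom bear in the product?

As drawn, from left to right, this step is a [4+2] cycloaddition of an alpha-oxoketene with a carbonyl compound to a 1,3-dioxin-4-one.

Two bonds have to be made, O4-C1 and C9-O8, and as drawn no bond is lost outright: the remaining changes are changes of bond order. The ketene partner is `C[C:10](=[O:4])[C:2](=[C:9]=[O:6])C1OCCO1`. In it, C2 and C9 are joined by a double bond, and C9 carries O6 by a second double bond. Beside C9, atom C2 bears two groups: the dioxolane ring, attached through its carbon between the two ring oxygens, and the acetyl carbon C10. That carbon holds a methyl group and is doubly bonded to O4. The atoms O4, C10, C2 and C9 thus form an open chain of four atoms, with O4 and C9 at its ends. The other partner is the ketone `C[C:1](=[O:8])C(F)(F)F`, in which C1 is doubly bonded to O8 and bears a methyl group and a trifluoromethyl group.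

O4 joins C1 and O8 joins C9, so a ring closes. Along the chain, O4-C10 drops to a single bond, C10-C2 rises to a double bond, and C2-C9 drops to a single bond. In the ketone, C1-O8 drops to a single bond. The product `C[C:10]1=[C:2](C2OCCO2)[C:9](=[O:6])[O:8][C@:1](C)(C(F)(F)F)[O:4]1` holds a new six-membered ring of two oxygens and four carbons. In it, C1 is a stereocentre bearing O4, O8, the methyl group and the trifluoromethyl group, and C9 is a carbonyl carbon bearing O6 and the ring oxygen O8.

Barriers from the complex of the two partners, in electronic energy, in the gas phase, on geometries optimised at B3LYP-D3(BJ)/def2-SVP. From the separated molecules this step's barrier at M06-2X/def2-TZVP reads 7.2 kcal/mol; they first bind to a complex 9.5 kcal/mol below them, and from that complex the barriers here are counted. -1.0 kcal/mol: by so much this step's barrier moves from M06-2X/def2-TZVP, 16.7 kcal/mol, to ωB97M-V/def2-TZVP, 15.7 kcal/mol. Of its class 248 steps are computed alike: for them that move has a median of -1.1 kcal/mol, and eight of ten lie between -1.5 kcal/mol and -0.7 kcal/mol: this step lies inside that span. For a next step of this class computed alike: add the class's median to the barrier at M06-2X/def2-TZVP and allow for 0.4 kcal/mol: in eight of ten or more of these steps the sum lay that near the barrier at ωB97M-V/def2-TZVP. On this step itself 16.7 kcal/mol with the median added gives 15.6 kcal/mol, 0.1 kcal/mol from the 15.7 kcal/mol at ωB97M-V/def2-TZVP: within that allowance; taken as it is, the barrier at M06-2X/def2-TZVP misses that at ωB97M-V/def2-TZVP by 1.0 kcal/mol; this step is one of the 248 steps counted.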